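`COC(=O)[CH:7]=[N+:3]=[N-:2].CCS[CH:1]=[CH2:6]`

The ring in which the bonds change has five atoms at the saddle point, C7, N3, N2, C6 and C1, and it belongs to this step: `COC(=O)[CH:7]=[N+:3]=[N-:2].CCS[CH:1]=[CH2:6]>>CCS[C@@H:1]1[C@@H:7](C(=O)OC)[N:3]=[N:2][CH2:6]1`.

The step drawn here, read from left to right, is a 1,3-dipolar cycloaddition of a diazo compound to an alkene.

Which bonds must change? C7 carries the ester group and is joined to N3, and N3 is joined to the end nitrogen N2. C1 carries the ethylthio group, and C6 is the methylene end of the alkene. C7-C1 forms and N2-C6 forms. C7-N3 drops to a single bond, and C1-C6 drops to a single bond.

What shape does the saddle point have? The non-reacting carbonyl group on C7 is s-trans: its oxygen is on the side of its bond to C7 away from the double bond C7-N3.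

Where was this geometry found? The saddle point and the minima on both sides were optimised at B3LYP-D3(BJ)/def2-SVP, and every other level here is a single point on those geometries.

How high is the barrier at the geometry's own level? Energies are given in electronic energy at B3LYP-D3(BJ)/def2-SVP in the gas phase and a barrier is counted from the separated molecules, unless something else is named. The calculation puts the step at a 14.4 kcal/mol barrier in electronic energy above the separated molecules at B3LYP-D3(BJ)/def2-SVP in the gas phase.

What does the same functional give on the second basis set? This single point comes to a 17.9 kcal/mol barrier in electronic energy above the separated molecules at B3LYP-D3(BJ)/def2-TZVP//B3LYP-D3(BJ)/def2-SVP in the gas phase.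

And a second functional on the first basis set? Here the step has a 13.9 kcal/mol barrier in electronic energy above the separated molecules at PBE0-D3(BJ)/def2-SVP//B3LYP-D3(BJ)/def2-SVP in the gas phase.

What does a third functional give on each basis set? The first basis set yields an 18.3 kcal/mol barrier in electronic energy above the separated molecules at ωB97X-D/def2-SVP//B3LYP-D3(BJ)/def2-SVP in the gas phase. The second yields a 21.8 kcal/mol barrier in electronic energy above the separated molecules at ωB97X-D/def2-TZVP//B3LYP-D3(BJ)/def2-SVP in the gas phase.

What of the two ends of the step, the separated reactants and the product? The geometry's own level gives a reaction energy of -26.5 kcal/mol in electronic energy between the separate, relaxed molecules of the two sides at B3LYP-D3(BJ)/def2-SVP in the gas phase. The single points follow in the same sequence, beginning with a reaction energy of -21.6 kcal/mol in electronic energy between the separate, relaxed molecules of the two sides at B3LYP-D3(BJ)/def2-TZVP//B3LYP-D3(BJ)/def2-SVP in the gas phase. Next comes a reaction energy of -34.3 kcal/mol in electronic energy between the separate, relaxed molecules of the two sides at PBE0-D3(BJ)/def2-SVP//B3LYP-D3(BJ)/def2-SVP in the gas phase. The third functional has a reaction energy of -33.4 kcal/mol in electronic energy between the separate, relaxed molecules of the two sides at ωB97X-D/def2-SVP//B3LYP-D3(BJ)/def2-SVP in the gas phase on one basis set and a reaction energy of -29.0 kcal/mol in electronic energy between the separate, relaxed molecules of the two sides at ωB97X-D/def2-TZVP//B3LYP-D3(BJ)/def2-SVP in the gas phase on the other.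

How far does each barrier lie from the geometry's own value? For the second basis set, with B3LYP-D3(BJ)/def2-SVP as the reference, B3LYP-D3(BJ)/def2-TZVP//B3LYP-D3(BJ)/def2-SVP gives a barrier, counted from the separated molecules, that is 3.5 kcal/mol higher, in electronic energy in the gas phase. For the second functional, with B3LYP-D3(BJ)/def2-SVP as the reference, PBE0-D3(BJ)/def2-SVP//B3LYP-D3(BJ)/def2-SVP moves the barrier, counted from the separated molecules, by no more than 0.5 kcal/mol, in electronic energy in the gas phase: the two values count as about the same. For the third functional, with B3LYP-D3(BJ)/def2-SVP as the reference, ωB97X-D/def2-SVP//B3LYP-D3(BJ)/def2-SVP gives a barrier, counted from the separated molecules, that is 3.9 kcal/mol higher, in electronic energy in the gas phase. On its second basis set, with B3LYP-D3(BJ)/def2-SVP as the reference, ωB97X-D/def2-TZVP//B3LYP-D3(BJ)/def2-SVP gives a barrier, counted from the separated molecules, that is 7.4 kcal/mol higher, in electronic energy in the gas phase.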